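`CO[C:8](=[O:2])[N-:1][N+:9]#[C:3]c1ccc(C(F)(F)F)cc1>>CO[c:8]1[o:2][c:3](-c2ccc(C(F)(F)F)cc2)[n:9][n:1]1`

`COC[C:3]#[N+:9][N-:1][C:8](OC)=[O:2]>>COC[c:3]1[n:9][n:1][c:8](OC)[o:2]1`

One class holds both reactions shown: taken from left to right as drawn, either one is a ring closure of an N-acyl nitrile imine to a 1,3,4-oxadiazole.

The single change between the two structures is the group on C3: the 4-(trifluoromethyl)phenyl member carries there a benzene ring with a trifluoromethyl group para to the point of attachment, and the methoxymethyl member carries a methylene carbon that bears a methoxy group. On the left-hand side of each reaction stands an open chain of five atoms in the order C3, N9, N1, C8, O2, with a formal positive charge on N9, a formal negative charge on N1, a triple bond C3-N9 and a carbonyl double bond C8-O2. On the right-hand side the same five atoms form an uncharged five-membered ring. The ring holds one bond that the left-hand side does not have, C3-O2, and no bond between two of these atoms is gone. Written with localised double bonds, the ring has a double bond C3-N9 where the chain has a triple bond. In that same drawing C8-O2 drops to a single bond and N1-C8 rises to a double bond. On both sides the changed group is bonded directly to C3, one of the atoms whose bonds change: on the left-hand side C3 is the end of the chain, and on the right-hand side it is the ring carbon between O2 and N9.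

A reaction energy is, for both members, the difference between the reactant and the product, each at its lowest located minimum, left-hand side subtracted from right-hand side; only the kind of energy changes; level and medium stay B3LYP-D3(BJ)/def2-SVP and the gas phase; the same structures, optimised at B3LYP-D3(BJ)/def2-SVP, are used for both kinds of energy, and the harmonic frequencies come from that level; reaction energies are ranked with their signs, the more negative being the lower, and not ranked at 1.0 kcal/mol or less apart; in the free energies the temperature is 298.15 K and each molecule is an ideal gas at 1 atm.

The 4-(trifluoromethyl)phenyl member's reaction energy in electronic energy amounts to -24.8 kcal/mol, the methoxymethyl member's to -20.6 kcal/mol: a difference of 4.2 kcal/mol, and the 4-(trifluoromethyl)phenyl member lies lower.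

The reaction energies in free energy are -21.0 kcal/mol (the 4-(trifluoromethyl)phenyl member) and -18.3 kcal/mol (the methoxymethyl member), so that the 4-(trifluoromethyl)phenyl member lies 2.7 kcal/mol lower.

Run the methoxymethyl member's reaction forwards and the 4-(trifluoromethyl)phenyl member's backwards, on paper: the energy of that exchange is the methoxymethyl member's reaction energy less the 4-(trifluoromethyl)phenyl member's.

The step from electronic energy to free energy changes the reaction energy of the 4-(trifluoromethyl)phenyl member by +3.8 kcal/mol and that of the methoxymethyl member by +2.3 kcal/mol: the difference goes from +4.2 kcal/mol to +2.7 kcal/mol, a change of 1.5 kcal/mol.

Within the class (56 counted pairs from 53 reactions), the median shift of a reaction energy is 3.7 kcal/mol in size, the median change of a difference 0.3 kcal/mol; eight in ten differences change by 0.7 kcal/mol or less; of 30 pairs with a lower member in electronic energy, that member is still the lower in free energy in 29, the other one in none, and the call is too close in 1; this pair is part of that count.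

If a further pair from the class is to be judged, estimate the difference in free energy by the one in electronic energy; eight times out of ten the two lie within 0.7 kcal/mol; the ranking is kept in 29 of 30 ranked pairs; for a single reaction energy the median shift is 3.7 kcal/mol, two times the difference's 0.3 kcal/mol or more; the accuracy of the harmonic treatment is not what these counts test.

In this pair the difference changes by 1.5 kcal/mol, outside the rule's 0.7 kcal/mol; the 4-(trifluoromethyl)phenyl member stays the lower member, in electronic energy and in free energy.

How often such an estimate holds was counted on some computed cases of the class; for further cases it may hold less often.

With the geometries unchanged, a better level, ωB97M-V/def2-TZVP, gives electronic reaction energies of -34.9 kcal/mol for the 4-(trifluoromethyl)phenyl member and -30.3 kcal/mol for the methoxymethyl member.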